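On seeing the structures, the forecaster thought of a loss of dihydrogen tied to a ring closure. The starting material is `C/C(N)=C(/C)OCO`, written with labels as `C/[C:1](O[CH2:3]O)=[C:4](/C)[NH2:5]`. It carries an amino group on C4, a double bond drawn from C4 to C1, and an oxygen on C1 that leads on to C3, the carbon that bears a hydroxyl group and H3. The products are `[H]/[N:5]=[C:4](\C)[C:1]1(C)O[CH:3]1O` and `[H][H]`. Read off the drawings, the changes are these. N5-H5 breaks and C3-H3 breaks. H5-H3 forms, and this new bond is the hydrogen molecule. C3-C1 forms, so a three-membered ring closes from C1, C3 and the oxygen between them. C1-C4 drops to a single bond and C4-N5 rises to a double bond. At the saddle point the reacting atoms make up a ring of six.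

The forecaster reasoned that both bonds to hydrogen are strong and that giving up two of them would be costly. It reasoned that the link between the nitrogen lone pair and the double bond would be destroyed, and that the small ring gained in exchange would be a poor trade. The oxygen atoms on C3 and the methyl groups were expected to help somewhat, but the forecaster judged that this help would not offset the cost. The barrier was expected to be of the kind that dihydrogen loss from saturated frameworks costs, and the forecaster thought that the nitrogen lone pair would take something off that by easing H5 away. The forecaster argued that a product so high in energy should lend its look to the transition state. On the bonds, it pictured the two hydrogens close to the distance of a finished hydrogen molecule, and it expected the bond from nitrogen to its hydrogen to be stretched a good way.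

Now to the optimised structures, starting with the hydrogen that leaves nitrogen. In the starting material the geometry has N5-H5 at 1.01 Å at the reactant end of the path. At the top of the path the same bond appears as N5-H5 at 1.23 Å at the transition state. The forecast of 1.45 Å for N5-H5 is 0.22 Å longer than the calculated value.

The next distance to ask about is the one between the two hydrogens. The saddle point shows H5-H3 at 1.10 Å, and once the hydrogen molecule is free the path ends with H5-H3 at 0.76 Å at the product end of the path. On that contact, the blind forecast of 0.98 Å for H5-H3 at the transition state is 0.12 Å shorter than the calculated value and counts as a hit.

The carbon side of the six-membered array completes the geometry. The bond from C3 to its hydrogen starts as C3-H3 at 1.10 Å at the reactant end of the path and is found as C3-H3 at 1.62 Å at the transition state. The ring-closing contact stands as C3-C1 at 1.76 Å, against C3-C1 at 1.47 Å at the product end of the path.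

How far has each bond come at that point? A word on the measure is needed: the bond orders are of Wiberg's kind, in the IAO basis and the charges are IAO charges, at B3LYP-D3(BJ)/def2-SVP. For the two bonds to hydrogen that break, C3-H3 stands at 60% of its change in bond order at the transition state, while N5-H5 stands at 40% of its change in bond order. For the two that form, C3-C1 stands at 52% of its change in bond order, and H5-H3 stands at 36% of its change in bond order. Over the set, the four forming and breaking bonds have made 47% of their change in bond order on average. As for the character of the saddle point, the blind forecast that the transition state would be late does not hold: this is a central transition state.

What remains is the cost. For the energies, the level is ωB97M-V/def2-TZVP//B3LYP-D3(BJ)/def2-SVP in the gas phase and the energies are given in electronic energy, unless something else is named; a barrier is counted from the minimum at the reactant end of the path. From end to end the step comes with a reaction energy of 28.6 kcal/mol in electronic energy between the minima at the two ends of the path at ωB97M-V/def2-TZVP//B3LYP-D3(BJ)/def2-SVP in the gas phase. The climb to the saddle point comes out as a 95.4 kcal/mol barrier in electronic energy above the minimum at the reactant end of the path at ωB97M-V/def2-TZVP//B3LYP-D3(BJ)/def2-SVP in the gas phase. The blind forecast of 78.0 kcal/mol for the barrier in electronic energy above the minimum at the reactant end of the path at ωB97M-V/def2-TZVP//B3LYP-D3(BJ)/def2-SVP in the gas phase lies 17.4 kcal/mol under the calculated value.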